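Start with the reactant, `C[C@H]1[C@H](CO)[C@H:3]2[CH:4]=[CH:1][C@@H:5]1[C:9](=O)[O:2]2`. C3 carries the ring oxygen O2 of the ester bridge, and its neighbour in the ring bears the hydroxymethyl group. C5 carries the carbonyl carbon C9, and its neighbour in the ring bears the methyl group. C4 and C1 stand between C3 and C5, joined by a double bond.

Now the whole step, as drawn: `C[C@H]1[C@H](CO)[C@H:3]2[CH:4]=[CH:1][C@@H:5]1[C:9](=O)[O:2]2>>O=[C:9]=[O:2].C[C@H]1[C@H](CO)[CH:3]=[CH:4][CH:1]=[CH:5]1`.

As drawn, from left to right, this step is a retro-Diels-Alder loss of carbon dioxide from the bicyclic adduct of a 2-pyrone and an alkene.

What has to change? C5-C9 breaks and C3-O2 breaks, so the bridge leaves as one molecule, and O2-C9 rises to a double bond. In the ring that stays behind, C4-C3 rises to a double bond, C5-C1 rises to a double bond, and C1-C4 drops to a single bond. The two ring carbons with the methyl and hydroxymethyl groups keep those groups in the product.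

What would you expect from these structures alone? The forecaster reasoned that carbon dioxide would be a very stable fragment. It reasoned that two new conjugated double bonds should also help. It expected these gains to be set against one carbon-oxygen and one carbon-carbon single bond given up. It concluded that the reaction should be downhill in electronic energy.

And how high would the barrier be? The forecaster pictured one concerted, symmetry-allowed event. It reasoned that a loss of this kind should be accessible on moderate heating. It thought that the alkyl groups beside the reacting carbons should lower the barrier a little.

Before any number, you need one convention: unless something else is named, an energy here is an electronic energy at ωB97M-V/def2-TZVP on geometries from B3LYP-D3(BJ)/def2-SVP in the gas phase and a barrier is counted from the reactant at its lowest located minimum. The calculation gives a 38.3 kcal/mol barrier in electronic energy above the reactant at its lowest located minimum at ωB97M-V/def2-TZVP//B3LYP-D3(BJ)/def2-SVP in the gas phase.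

The blind forecast of 32.0 kcal/mol for the barrier in electronic energy above the reactant at its lowest located minimum at ωB97M-V/def2-TZVP//B3LYP-D3(BJ)/def2-SVP in the gas phase was 6.3 kcal/mol too low.

From where is that climb counted? The path has a starting point of its own, with a 38.3 kcal/mol barrier in electronic energy above the minimum at the reactant end of the path at ωB97M-V/def2-TZVP//B3LYP-D3(BJ)/def2-SVP in the gas phase.

Now keep the structures and swap the level of theory. Level after level on the same structures (the saddle point and the minima on both sides, from B3LYP-D3(BJ)/def2-SVP), the barrier in electronic energy above the reactant at its lowest located minimum in the gas phase reads 30.4 kcal/mol at B3LYP-D3(BJ)/def2-SVP, 40.7 kcal/mol at M06-2X/6-31G(d), 35.8 kcal/mol at PBE0-D3(BJ)/def2-SVP, 34.4 kcal/mol at PBE0-D3(BJ)/def2-TZVP and 38.3 kcal/mol at ωB97M-V/def2-TZVP.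

Set each against the level of the geometries. In electronic energy in the gas phase, the change from B3LYP-D3(BJ)/def2-SVP to M06-2X/6-31G(d)//B3LYP-D3(BJ)/def2-SVP raises the barrier, counted from the reactant at its lowest located minimum, by 10.3 kcal/mol. Next, in electronic energy in the gas phase, the change from B3LYP-D3(BJ)/def2-SVP to PBE0-D3(BJ)/def2-SVP//B3LYP-D3(BJ)/def2-SVP raises the barrier, counted from the reactant at its lowest located minimum, by 5.4 kcal/mol. Then, in electronic energy in the gas phase, the change from B3LYP-D3(BJ)/def2-SVP to PBE0-D3(BJ)/def2-TZVP//B3LYP-D3(BJ)/def2-SVP raises the barrier, counted from the reactant at its lowest located minimum, by 4.0 kcal/mol.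

What about a medium around the molecule? The barrier, counted from the reactant at its lowest located minimum, falls by 2.8 kcal/mol on the way from the gas phase into a conductor-like polarizable continuum model of acetonitrile, at B3LYP-D3(BJ)/def2-SVP, in electronic energy, and the barrier, counted from the reactant at its lowest located minimum, falls by 2.7 kcal/mol on the way from the gas phase into the SMD (solvation model based on density) continuum model of acetonitrile, at B3LYP-D3(BJ)/def2-SVP, in electronic energy. Likewise, the barrier, counted from the reactant at its lowest located minimum, falls by 1.4 kcal/mol on the way from the gas phase into a conductor-like polarizable continuum model of toluene, at B3LYP-D3(BJ)/def2-SVP, in electronic energy, and the barrier, counted from the reactant at its lowest located minimum, falls by 1.2 kcal/mol on the way from the gas phase into the SMD (solvation model based on density) continuum model of toluene, at B3LYP-D3(BJ)/def2-SVP, in electronic energy.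

Where does the step lead? The path ends with a reaction energy of -6.0 kcal/mol in electronic energy between the minima at the two ends of the path at ωB97M-V/def2-TZVP//B3LYP-D3(BJ)/def2-SVP in the gas phase. You also get a reaction energy of -8.8 kcal/mol in electronic energy between the minima at the two ends of the path at B3LYP-D3(BJ)/def2-SVP in the gas phase. Finally you have a reaction energy of -0.5 kcal/mol in electronic energy between the separate, relaxed molecules of the two sides at ωB97M-V/def2-TZVP//B3LYP-D3(BJ)/def2-SVP in the gas phase. The blind forecast of -12.0 kcal/mol for the reaction energy in electronic energy between the separate, relaxed molecules of the two sides at ωB97M-V/def2-TZVP//B3LYP-D3(BJ)/def2-SVP in the gas phase was 11.5 kcal/mol too low.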